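Which bonds change in the step `N#C[C@H:9]1[C:6](=O)[CH:2]=[C:5]1Oc1ccccc1>>N#C/[CH:9]=[C:5](\Oc1ccccc1)[CH:2]=[C:6]=O`, and where does its barrier stand among the steps of its class? The four-membered ring holds C9, C6, C2 and C5. C9 carries a hydrogen and the cyano group and is a stereocentre as drawn. Its ring neighbour C6 is the carbonyl carbon. C2 carries a hydrogen and is doubly bonded to C5, and C5 carries the phenoxy group through its oxygen and is singly bonded to C9. The step drawn here, read from left to right, is an electrocyclic ring opening of a cyclobutenone to a vinylketene. C6-C9 breaks, and this opens the ring. C5-C9 rises to a double bond, C2-C5 drops to a single bond, and C6-C2 rises to a double bond. New in the product is an open chain with a ketene unit at C6, which is doubly bonded to both C2 and its oxygen, and a double bond between C5 and C9, drawn with the cyano group on C9 cis to the phenoxy group on C5. Both barriers are electronic energies in the gas phase, counted from the minimum at the reactant end of the path, on geometries from B3LYP-D3(BJ)/def2-SVP. The barrier of this step: 14.5 kcal/mol at B3LYP-D3(BJ)/def2-SVP; 13.3 kcal/mol at B3LYP-D3(BJ)/def2-TZVP; the move, -1.2 kcal/mol. That move has a median of -1.4 kcal/mol in its class (96 steps computed alike) and runs from -1.9 kcal/mol to -1.1 kcal/mol in eight of ten: this step lies inside that span. For a next step of this class computed alike, add the class's median to its barrier at B3LYP-D3(BJ)/def2-SVP and allow 0.5 kcal/mol either way for the barrier at B3LYP-D3(BJ)/def2-TZVP: it held in eight of ten or more of these steps. If nothing is added, this step's barrier at B3LYP-D3(BJ)/def2-SVP is 1.2 kcal/mol off the one at B3LYP-D3(BJ)/def2-TZVP; once the median is added the distance is 0.2 kcal/mol (the sum: 13.1 kcal/mol): within the allowance. This step is one of the 96 steps counted.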